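Which bonds have to be made and broken in `C[C:6]#[N+:5][O-:8].O=C1CCC[CH:9]=[C:2]1F>>C[C:6]1=[N:5][O:8][C@@H:9]2CCCC(=O)[C@:2]12F`? Two bonds form, C6-C2 and O8-C9. No bond is broken outright: C6-N5 goes from triple to double, and C2-C9 drops to a single bond.

What do the two partners look like as drawn? `C[C:6]#[N+:5][O-:8]` is a nitrile oxide, a chain of three atoms. C6 carries a methyl group and is triple-bonded to N5, which bears a formal plus charge and is single-bonded to O8, which bears a formal minus charge. `O=C1CCC[CH:9]=[C:2]1F` is a ketone in a six-membered ring. C2 carries the fluorine, stands next to the carbonyl carbon and is double-bonded to C9, and C9 carries one hydrogen and is joined to a methylene of the ring.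

Which end of the chain meets which end of the ring double bond? The labels settle it: C6 bonds to C2, the carbon with the fluorine, and O8 bonds to C9, the carbon with the hydrogen. C2 then has four neighbours and no hydrogen: the fluorine, the carbonyl carbon, C9 and C6. C9 keeps its hydrogen and gains the oxygen.

What does the product contain? In `C[C:6]1=[N:5][O:8][C@@H:9]2CCCC(=O)[C@:2]12F` a new five-membered ring runs through C6, N5, O8, C9 and C2, and it shares the C2-C9 edge with the six-membered ring of the ketone. C6 keeps its methyl group and is double-bonded to N5, and the formal charges on N5 and O8 are gone. The carbonyl group stays as it was drawn.

What lies between the two ends of the step? At the transition state the reacting atoms form a ring of five atoms, and the height of that saddle point is the next question.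

Each number in a solvent rests on single points at the gas-phase geometries, in electronic energy at B3LYP-D3(BJ)/def2-SVP, and is set against the gas phase; the barrier is counted from the complex of the two partners; up to 0.5 kcal/mol counts as about the same.

The calculation finds a barrier of 18.7 kcal/mol in the gas phase for this step.

The conductor-like model lowers the barrier by 0.5 kcal/mol in acetonitrile and lowers it by 0.3 kcal/mol in toluene: both count as about the same as in the gas phase.

SMD lowers the barrier by 0.4 kcal/mol in acetonitrile and raises it by 0.4 kcal/mol in toluene: both count as about the same as in the gas phase.

For toluene SMD leaves the barrier 0.7 kcal/mol above the conductor-like model's, the larger of the two gaps between the models.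

By charge is meant the IAO charge.

The labelled atoms are C6, N5 and O8 of the nitrile oxide and C2 and C9 of the ketone ring, and at them C6-C2 and O8-C9 form, C6-N5 goes from triple to double and C2-C9 drops to a single bond.

Signs aside, the labelled atoms bear 0.20 e less charge at the transition state than at the reactant end of the path.

In every 100 steps computed alike whose labelled atoms bear over 0.10 e less charge, signs aside, at the transition state, acetonitrile in the conductor-like model lowers the barrier in 31, raises it in 33 and leaves it about the same in 36: this step belongs to the 36 with about the same barrier; in SMD acetonitrile leaves this step's barrier about the same.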